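`C=[C:9](C)[NH:2][C:8](=O)[N:1](C)O`

The reactant is a urea whose carbonyl carbon C8 carries the doubly bonded oxygen and stands between two nitrogens: N1 bears a methyl group and a hydroxy group, while N2 bears one hydrogen and the alkenyl carbon C9, which in turn carries a methyl group and a methylene end. Drawn with its labels, the step is `C=[C:9](C)[NH:2][C:8](=O)[N:1](C)O>>C=[C:9](C)[N:1](C)O.O=[C:8]=[NH:2]`. This step is classed by the bonds that change in it: a carbon-nitrogen bond forms, two carbon-nitrogen bonds break and a carbon-nitrogen single bond becomes a double bond; the other members are steps that start from one molecule, taken from a public data set and computed anew, that share this pattern. Of a structure only the changing bonds, and which of them have an atom in common, decide on membership; 10 non-hydrogen atoms is the largest member's size.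

One molecule gives two. N2-C9 breaks and N1-C8 breaks, and these two bonds have no atom in common. The new bond N1-C9 forms between one end of each of them. N2-C8 rises to a double bond. At the saddle point the reacting atoms N1, C8, N2 and C9 form a ring of four atoms. In the product `C=[C:9](C)[N:1](C)O` the new bond is N1-C9: N1 now bears the alkenyl carbon C9 in place of the carbonyl carbon C8. The second product, `[NH:2]=[C:8]=O`, is isocyanic acid, in which C8 bears double bonds to oxygen and to N2, and N2 bears C8 and its hydrogen.

Electronic energies in the gas phase, barriers from the minimum at the reactant end of the path; both levels on geometries from B3LYP-D3(BJ)/def2-SVP. -1.5 kcal/mol: by so much this step's barrier moves from B3LYP-D3(BJ)/def2-SVP, 57.8 kcal/mol, to ωB97M-V/def2-TZVP, 56.3 kcal/mol. The 162 steps of its class computed alike show +0.1 kcal/mol in the median for that change, eight of ten between -2.4 kcal/mol and +4.5 kcal/mol: this step lies inside that span. The class's median move is small, +0.1 kcal/mol, so it is the allowance that counts; the barrier at ωB97M-V/def2-TZVP of a next step computed alike is estimated by its barrier at B3LYP-D3(BJ)/def2-SVP with the class's median added, give or take 4.4 kcal/mol: it held in eight of ten or more of these steps. With nothing added this step's barriers at B3LYP-D3(BJ)/def2-SVP and at ωB97M-V/def2-TZVP lie 1.5 kcal/mol apart; the class's median added gives a sum of 57.9 kcal/mol, 1.6 kcal/mol away: within the allowance; for this one step adding the median widens the miss. This step is itself among the 162 steps counted.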